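The question: in the step `C[C@H]1[C@H](C(=O)N(C)C)[C@@H:8]2[CH:7]=[CH:9][C@H:1]1[C:4](=O)[O:2]2>>O=[C:4]=[O:2].C[C@H]1[C@H](C(=O)N(C)C)[CH:8]=[CH:7][CH:9]=[CH:1]1`, which bonds are lost, which are gained, and what sits at the reacting atoms?

The ring-junction carbons C1 and C8 of the reactant `C[C@H]1[C@H](C(=O)N(C)C)[C@@H:8]2[CH:7]=[CH:9][C@H:1]1[C:4](=O)[O:2]2` each carry one hydrogen: C1 bears the carbonyl carbon C4 and stands next to the ring carbon with the methyl group, while C8 bears the ring oxygen O2 and stands next to the ring carbon with the dimethylamide group. The products are `O=C=O` and `C[C@@H]1C=CC=C[C@H]1C(=O)N(C)C`. As drawn, from left to right, this step is a retro-Diels-Alder loss of carbon dioxide from the bicyclic adduct of a 2-pyrone and an alkene.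

Three two-atom bridges link C1 and C8 in the reactant: C9 and C7, joined by a double bond; C4 and O2, joined by a single bond; and the two substituted carbons, also joined by a single bond. C4 holds a doubly bonded oxygen as well, which makes C4, that oxygen and O2 the ester group of the bicycle. Two bonds break: C1-C4 and C8-O2. O2-C4 rises to a double bond, and C4 with its two oxygens is the carbon dioxide molecule. On the carbon side, C1-C9 rises to a double bond, C7-C8 rises to a double bond, and C9-C7 drops to a single bond. C1 and C8 are the two ends of the diene, with C9 and C7 as its inner carbons. The carbon ring of the diene product has six members, and the methyl and dimethylamide groups sit on its two neighbouring saturated carbons.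

One set of geometries, optimised at B3LYP-D3(BJ)/def2-SVP, serves both levels; by reaction energy is meant the difference between the separate, relaxed molecules of the two sides; the comparison is of electronic energies in the gas phase. At M06-2X/def2-TZVP this step's reaction energy is -3.1 kcal/mol; at ωB97M-V/def2-TZVP it is -1.3 kcal/mol: a shift of +1.8 kcal/mol. Among the 384 steps counted for this class, shifts run from +1.4 kcal/mol to +2.4 kcal/mol in eight cases of ten, with a median of +1.8 kcal/mol; this step is among those counted and lies inside that span. With a further step of this class in hand, the class's rule gives its reaction energy at ωB97M-V/def2-TZVP as the one at M06-2X/def2-TZVP plus 1.8 kcal/mol, give or take 0.6 kcal/mol, that span's farthest reach from its median; such a margin covers the move from one level to the other and says nothing of the error left at the second. On this step -3.1 kcal/mol plus 1.8 kcal/mol gives -1.3 kcal/mol, which is the value computed at ωB97M-V/def2-TZVP to the tenth.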